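Both reactants are drawn as five-membered rings, `CC(=O)[C:6]1=[C:10](C(C)(C)C)[O:4][C:2](=[O:9])[C:3]1=[O:8]` and `CC(C)(C)[C:10]1=[C:6](C(F)F)[C:3](=[O:8])[C:2](=[O:9])[O:4]1`, built from C2, C3, O4, C6 and C10. C2 and C3 each carry a carbonyl oxygen, O4 is the ring oxygen, and C10 bears a tert-butyl group in both. The one change sits on C6: an acetyl group in one member, a difluoromethyl group in the other. For the acetyl member the step reads `CC(=O)[C:6]1=[C:10](C(C)(C)C)[O:4][C:2](=[O:9])[C:3]1=[O:8]>>CC(=O)[C:6]([C:10](C(C)(C)C)=[O:4])=[C:3]=[O:8].[C-:2]#[O+:9]`. O4-C2 and C2-C3 break, and C2 departs with O9 as carbon monoxide. C3-C6 rises to a double bond, O4-C10 rises to a double bond, C2-O9 rises to a triple bond, and C6-C10 drops to a single bond. Neither bond that breaks touches C6. The varied group thus stands on an atom that keeps its three neighbours, next to C3 and C10, while two of its bonds change order.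

The forecaster reasoned that electron density should gather on the C3 and C6 side as C2 departs. The forecaster argued that a group on C6 able to take up this density through its pi system should ease the transition state. The acetyl group was expected to do so through conjugation with the forming ketene, whereas the difluoromethyl group should withdraw through the sigma framework alone. The acetyl group should also stabilize the reactant through conjugation with the C6-C10 double bond, and that should cancel part of the benefit. The forecaster expected the acetyl member to have the lower barrier and guessed a definite size for the gap.

Unless something else is named, an energy here is an electronic energy at ωB97M-V/def2-TZVP on geometries from B3LYP-D3(BJ)/def2-SVP in the gas phase, and a barrier is counted from the reactant at its lowest located minimum. On the direction of the effect: the blind forecast that the acetyl member would have the lower barrier holds: the barrier in electronic energy above the reactant at its lowest located minimum at ωB97M-V/def2-TZVP//B3LYP-D3(BJ)/def2-SVP in the gas phase for the difluoromethyl member, 33.1 kcal/mol, is higher than that for the acetyl member, 31.7 kcal/mol. As for its size, the blind forecast of 1.5 kcal/mol for the gap by which the acetyl member would lie below the other, both barriers taken in electronic energy above the reactant at its lowest located minimum at ωB97M-V/def2-TZVP//B3LYP-D3(BJ)/def2-SVP in the gas phase, came out 0.1 kcal/mol too large, which counts as a hit. In the calculation, the barrier in electronic energy above the reactant at its lowest located minimum at ωB97M-V/def2-TZVP//B3LYP-D3(BJ)/def2-SVP in the gas phase of the difluoromethyl member lies 1.4 kcal/mol above that of the acetyl member.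

The transition states are the next question. Charges are IAO charges and bond orders are Wiberg bond orders in the IAO basis, at B3LYP-D3(BJ)/def2-SVP. The bonds to ask about now are the two that break, O4-C2 and C2-C3, both at the atom that departs. At the transition state of the acetyl member, O4-C2 is further along than C2-C3. The departing carbon itself carries 0.26 e on C2 at the transition state of the acetyl member, beside 0.24 e on C2 at the transition state of the difluoromethyl member. Across the two saddle points, the two members are about the same in the mean share of their change in bond order that the two breaking bonds have made, the charge on O4, the charge on C3 and the synchronicity, all at the transition state. Along the path, the transition state is late in both members.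

Each step ends in a ketene and carbon monoxide, with `CC(=O)C(=C=O)C(=O)C(C)(C)C` from the acetyl member and `CC(C)(C)C(=O)C(=C=O)C(F)F` from the difluoromethyl member. The reaction energy in electronic energy between the separate, relaxed molecules of the two sides at ωB97M-V/def2-TZVP//B3LYP-D3(BJ)/def2-SVP in the gas phase for the acetyl member, 12.4 kcal/mol, is lower than that for the difluoromethyl member, 14.1 kcal/mol. For the same two saddle points, the barrier in electronic energy above the reactant at its lowest located minimum at B3LYP-D3(BJ)/def2-SVP in the gas phase for the difluoromethyl member, 34.4 kcal/mol, is higher than that for the acetyl member, 33.2 kcal/mol.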